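The forecaster could see the two drawn structures, the list of bonds that change, and the method to be used. It could see no geometry of the saddle point and no energy.

The reactant is `C[C:7]1([C:8]2(O)N=[CH:6]2)C[NH:2]1`. Two three-membered rings hang on one carbon-carbon bond, C8-C7. One ring holds C7, a methylene carbon and N2, which carries a hydrogen; C7 also bears a methyl group. The other ring holds C8, a nitrogen and C6, with a double bond between that nitrogen and C6, and C8 bears a hydroxyl group. The product is `C[C:7]1=[C:8](O)N=[CH:6][NH:2]C1`, a single six-membered ring. Between the two drawings C8-C6 breaks, N2-C7 breaks and N2-C6 forms, while C8-C7 rises to a double bond. The four reacting atoms, N2, C7, C8 and C6, make up a ring of four at the transition state.

The forecaster reasoned that N2 would act as the nucleophile toward C6. It thought that C6 would take up the nitrogen lone pair easily once N2 could reach it. The forecaster argued that the hydroxyl group on C8 would help to loosen C8-C6, and that the methyl group on C7 would support the emerging alkene carbon. It pictured a compact transition state in which the new N2-C6 bond should be partly made and C8-C6 should be stretched but not gone. The forecaster judged that the two small rings would give way to one comfortable ring with a large driving force, but that reorganising three bonds at once would cost something. From this it expected a barrier of ordinary height for a thermal rearrangement, alike distances for the two key contacts, and a central transition state.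

Now the geometry. The calculation gives 1.50 Å for C8-C6 and 2.05 Å for N2-C7 and 2.03 Å for N2-C6 at the transition state. For the nitrogen that changes partners, N2-C7 at the transition state, 2.05 Å, and N2-C6, 2.03 Å, are about the same.

A word on terms: by bond order is meant the Wiberg bond order in the IAO basis, by charge the IAO charge, at B3LYP-D3(BJ)/def2-SVP on the data set's geometries. The calculation gives a bond order of 0.80 for C8-C6 at the transition state, a bond order of 0.36 for N2-C7 and a bond order of 0.42 for N2-C6. The bond between the two former rings shows a bond order of 1.17 for C8-C7. On how far each bond has come: N2-C7 stands at 65% of its change in bond order, and N2-C6 stands at 33% of its change in bond order. For the carbon-carbon bond of the unsaturated ring, C8-C6 stands at 19% of its change in bond order. Two comparisons can be made at the saddle point: at the transition state, C8-C6 is less advanced than N2-C7, and at the transition state, N2-C6 is less advanced than N2-C7. Over the set, on average the three forming and breaking bonds stand at 39% of their change in bond order at the transition state. The charges there show N2 with a charge of -0.55 e and C7 with a charge of 0.20 e.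

What does it cost? A convention comes before the energies: unless something else is named, an energy here is an electronic energy at B3LYP-D3/TZVP in the gas phase, and a barrier is counted from the reactant as the data set optimised it on its own. Bond orders and charges are ours, at B3LYP-D3(BJ)/def2-SVP on the geometries of the RGD1 data set; the energies are that set's own, at B3LYP-D3/TZVP; the set assigned the saddle point to this reaction with a trained classifier, and it reports no path followed from it at a DFT level. The data set lists this step in the opposite direction: the side told here as the reactant is the one that it lists as the product, and the barrier told here is counted from the data set's own energies of the saddle point and of that side. The calculation gives a 53.3 kcal/mol barrier in electronic energy at B3LYP-D3/TZVP in the gas phase (above the reactant as the data set optimised it on its own). For the balance between the two sides it gives a reaction energy in electronic energy at B3LYP-D3/TZVP in the gas phase (between the molecules of the two sides, each as the data set optimised it on its own) that comes to -64.3 kcal/mol. The way back has a reverse barrier of 117.7 kcal/mol in electronic energy at B3LYP-D3/TZVP in the gas phase (above the product as the data set optimised it on its own).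

That leaves the verdicts, item by item. On the bond of the unsaturated ring: the blind forecast of 1.95 Å for C8-C6 at the transition state came out 0.45 Å too long. On the new bond to nitrogen: the forecast of 1.85 Å for N2-C6 came out 0.18 Å too short. On the place of the saddle point: the blind forecast that the transition state would be central does not hold: the saddle point is early. On the height: the blind forecast of 28.0 kcal/mol for the barrier in electronic energy at B3LYP-D3/TZVP in the gas phase (above the reactant as the data set optimised it on its own) came out 25.3 kcal/mol too low.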